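Which bonds do we have to make and break in `FC(F)(F)[C:9]([CH+][C:5](C(F)(F)F)=[CH2:7])=[CH2:1]>>FC(F)(F)[C+:9]1C=[C:5](C(F)(F)F)[CH2:7][CH2:1]1`? C1-C7 forms, and no bond breaks. C1-C9 and C5-C7 each drop to a single bond, and the bond between the central carbon and C5 rises to a double bond. The formal charge stands on the central carbon on the left and on C9 on the right. As drawn, from left to right, this step is a 4 pi electrocyclic ring closure of a pentadienyl cation. Let us look at what sits around the reacting atoms. C1 and C7 are the two methylene ends, one trifluoromethyl group sits on C9, and another sits on C5. Each of these groups therefore stands one atom away from an end of the new bond. The drawn product carries a five-membered ring.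

So we have some questions for the board. How long is the new bond at the saddle point? How far have the bonds around it moved there? Where between the two ends of the path does that point lie? How high is the climb, and where does the step end?

The optimised saddle point has a single imaginary frequency of 286i cm-1. Our new bond stands there as C1-C7 at 2.31 Å at the transition state, and the finished ring has C1-C7 at 1.53 Å at the product end of the path. Now we need a measure of progress. By bond order is meant the Wiberg bond order in the IAO basis, by charge the IAO charge, at B3LYP-D3(BJ)/def2-SVP. At the saddle point we read C1-C7 with a bond order of 0.33 at the transition state, C1-C9 with a bond order of 1.45 and C5-C7 with a bond order of 1.46. C1-C7 has made 26% of its change in bond order. Where does that place the saddle point? The transition state is early, and the path runs in one stage.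

What do the two methylene ends carry as they meet? The reactant has -0.09 e on C1 at the reactant end of the path and -0.09 e on C7. At the saddle point we find -0.13 e on C1 at the transition state and -0.14 e on C7.

Now for the climb. What follows is electronic energy at ωB97M-V/def2-TZVP on geometries from B3LYP-D3(BJ)/def2-SVP in the gas phase wherever nothing else is named, with each barrier counted from the reactant at its lowest located minimum. The calculation gives a barrier in electronic energy above the reactant at its lowest located minimum at ωB97M-V/def2-TZVP//B3LYP-D3(BJ)/def2-SVP in the gas phase that comes to 7.2 kcal/mol. And where does the step end? For the whole step we have a reaction energy in electronic energy between the separate, relaxed molecules of the two sides at ωB97M-V/def2-TZVP//B3LYP-D3(BJ)/def2-SVP in the gas phase that comes to -24.5 kcal/mol.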